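Question: for the step `C[C@@]1(C=O)C[C@H:3]2[CH:5]=[CH:4][C@@H:2]1[N:7]=[N:6]2>>C[C@@]1(C=O)C[CH:3]=[CH:5][CH:4]=[CH:2]1.[N:6]#[N:7]`, how high is the barrier at each of several levels of theory?

Answer: Two bonds have to break, C3-N6 and N7-C2, and no new bond forms between atoms that were apart. N6-N7 is drawn double on the left and triple on the right, and it leaves as the small molecule `N#N`. In the carbon skeleton, C4-C5 drops to a single bond, while C3-C5 and C2-C4 each rise to a double bond. The six-membered carbon ring of the left side remains as `C[C@]1(C=O)[CH:2]=[CH:4][CH:5]=[CH:3]C1`. It still holds a methylene group bonded to C3 and a quaternary carbon bonded to C2, and that carbon bears a methyl group and an aldehyde group. The step drawn here, read from left to right, is a retro-Diels-Alder loss of dinitrogen from the bridged adduct of an azine and an alkene or allene.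

The saddle point and the minima on both sides were optimised at B3LYP-D3(BJ)/def2-SVP in the gas phase, and each further level is a single point on those geometries. How high is the saddle point? How much energy does the whole step release? And how far do these numbers differ from level to level? Unless something else is named, barriers are counted from the reactant at its lowest located minimum and given in electronic energy, in the gas phase, at B3LYP-D3(BJ)/def2-SVP.

The step carries a barrier of 6.5 kcal/mol at B3LYP-D3(BJ)/def2-SVP in the gas phase, in electronic energy, above the reactant at its lowest located minimum. The first single point yields a barrier of 5.8 kcal/mol at B3LYP/6-31G(d)//B3LYP-D3(BJ)/def2-SVP in the gas phase, in electronic energy, above the reactant at its lowest located minimum. A change of functional brings a barrier of 9.2 kcal/mol at M06-2X/6-31G(d)//B3LYP-D3(BJ)/def2-SVP in the gas phase, in electronic energy, above the reactant at its lowest located minimum. Keeping that functional and changing the basis set yields a barrier of 8.6 kcal/mol at M06-2X/def2-TZVP//B3LYP-D3(BJ)/def2-SVP in the gas phase, in electronic energy, above the reactant at its lowest located minimum. Next stands a barrier of 10.1 kcal/mol at PBE0-D3(BJ)/def2-SVP//B3LYP-D3(BJ)/def2-SVP in the gas phase, in electronic energy, above the reactant at its lowest located minimum. The final single point gives a barrier of 11.3 kcal/mol at ωB97X-D/def2-SVP//B3LYP-D3(BJ)/def2-SVP in the gas phase, in electronic energy, above the reactant at its lowest located minimum.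

Now the whole step, from `C[C@@]1(C=O)C[C@H]2C=C[C@@H]1N=N2` to its two products. It has a reaction energy of -35.1 kcal/mol at B3LYP-D3(BJ)/def2-SVP in the gas phase, in electronic energy, between the separate, relaxed molecules of the two sides. In the order used above come a reaction energy of -38.8 kcal/mol at B3LYP/6-31G(d)//B3LYP-D3(BJ)/def2-SVP in the gas phase, in electronic energy, between the separate, relaxed molecules of the two sides and a reaction energy of -33.8 kcal/mol at M06-2X/6-31G(d)//B3LYP-D3(BJ)/def2-SVP in the gas phase, in electronic energy, between the separate, relaxed molecules of the two sides. Then come a reaction energy of -40.4 kcal/mol at M06-2X/def2-TZVP//B3LYP-D3(BJ)/def2-SVP in the gas phase, in electronic energy, between the separate, relaxed molecules of the two sides and a reaction energy of -26.9 kcal/mol at PBE0-D3(BJ)/def2-SVP//B3LYP-D3(BJ)/def2-SVP in the gas phase, in electronic energy, between the separate, relaxed molecules of the two sides. The series closes with a reaction energy of -33.4 kcal/mol at ωB97X-D/def2-SVP//B3LYP-D3(BJ)/def2-SVP in the gas phase, in electronic energy, between the separate, relaxed molecules of the two sides.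

How far does each barrier lie from the value at the level of the geometry? Taking the single points in the order above, from B3LYP-D3(BJ)/def2-SVP to B3LYP/6-31G(d)//B3LYP-D3(BJ)/def2-SVP the barrier, counted from the reactant at its lowest located minimum, moves by 0.7 kcal/mol: the two values count as about the same; both barriers are in electronic energy in the gas phase. Next, from B3LYP-D3(BJ)/def2-SVP to M06-2X/6-31G(d)//B3LYP-D3(BJ)/def2-SVP the barrier, counted from the reactant at its lowest located minimum, rises by 2.7 kcal/mol; both barriers are in electronic energy in the gas phase. For the following level, from B3LYP-D3(BJ)/def2-SVP to M06-2X/def2-TZVP//B3LYP-D3(BJ)/def2-SVP the barrier, counted from the reactant at its lowest located minimum, rises by 2.1 kcal/mol; both barriers are in electronic energy in the gas phase. Then, from B3LYP-D3(BJ)/def2-SVP to PBE0-D3(BJ)/def2-SVP//B3LYP-D3(BJ)/def2-SVP the barrier, counted from the reactant at its lowest located minimum, rises by 3.6 kcal/mol; both barriers are in electronic energy in the gas phase. Finally, from B3LYP-D3(BJ)/def2-SVP to ωB97X-D/def2-SVP//B3LYP-D3(BJ)/def2-SVP the barrier, counted from the reactant at its lowest located minimum, rises by 4.8 kcal/mol; both barriers are in electronic energy in the gas phase.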